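Reaction for these notes: `Fc1ccc([C:1]#[N+:2][CH2-:4])cc1.CC(C)[C:5]#[CH:6]>>CC(C)[C:5]1=[CH:6][C:1](c2ccc(F)cc2)=[N:2][CH2:4]1`. Bonds to make: C1-C6 and C4-C5. Nothing is drawn as breaking. The triple bond C6-C5 drops to a double bond. On the left, C1 carries the fluorophenyl ring and is triply bonded to N2. N2 carries the methylene end C4, with the plus charge on N2 and the minus charge on C4. In the alkyne, C5 carries the isopropyl group and C6 its hydrogen. Now the product, `CC(C)[C:5]1=[CH:6][C:1](c2ccc(F)cc2)=[N:2][CH2:4]1`: its ring has five atoms, one nitrogen and four carbons. Reading around that ring, C1 keeps the fluorophenyl ring and is doubly bonded to N2, C4 is a methylene between N2 and C5, and C5 keeps the isopropyl group, with C6 still holding its hydrogen.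

The step drawn here, read from left to right, is a 1,3-dipolar cycloaddition of a nitrile ylide to an alkyne.

What is the barrier of this step? Which number do I mean when I write that word? How far does it move when the level changes on the same structures? And how far when a continuum medium comes in?

One saddle point can carry several numbers, all correct. The convention comes next. Energies are given in electronic energy at ωB97M-V/def2-TZVP//B3LYP-D3(BJ)/def2-SVP in the gas phase and a barrier is counted from the separated molecules, unless something else is named. For the home number, this step carries a barrier of 10.0 kcal/mol at ωB97M-V/def2-TZVP//B3LYP-D3(BJ)/def2-SVP in the gas phase, in electronic energy, above the separated molecules.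

Next, the level. Level after level on the same structures (the saddle point and the minima on both sides, from B3LYP-D3(BJ)/def2-SVP), the barrier in electronic energy above the separated molecules in the gas phase reads 7.2 kcal/mol at B3LYP-D3(BJ)/def2-SVP, 8.9 kcal/mol at B3LYP-D3(BJ)/def2-TZVP, 8.2 kcal/mol at M06-2X/6-31G(d), 7.6 kcal/mol at PBE0-D3(BJ)/def2-TZVP and 10.0 kcal/mol at ωB97M-V/def2-TZVP. Two of these get a line of their own, as shifts against the geometry's own level. For the first, with B3LYP-D3(BJ)/def2-SVP as the reference, B3LYP-D3(BJ)/def2-TZVP//B3LYP-D3(BJ)/def2-SVP gives a barrier, counted from the separated molecules, that is 1.7 kcal/mol higher, in electronic energy in the gas phase. For the second, with B3LYP-D3(BJ)/def2-SVP as the reference, PBE0-D3(BJ)/def2-TZVP//B3LYP-D3(BJ)/def2-SVP moves the barrier, counted from the separated molecules, by no more than 0.4 kcal/mol, in electronic energy in the gas phase: the two values count as about the same.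

Last comes the medium, still for the same saddle point. Four continuum treatments remain, two for each of two solvents. The barrier, counted from the separated molecules, rises by 1.4 kcal/mol on the way from the gas phase into a conductor-like polarizable continuum model of acetonitrile, at B3LYP-D3(BJ)/def2-SVP, in electronic energy. Beside that, the barrier, counted from the separated molecules, rises by 1.5 kcal/mol on the way from the gas phase into the SMD (solvation model based on density) continuum model of acetonitrile, at B3LYP-D3(BJ)/def2-SVP, in electronic energy. Then the second solvent, where the barrier, counted from the separated molecules, moves by 0.8 kcal/mol on the way from the gas phase into a conductor-like polarizable continuum model of toluene, at B3LYP-D3(BJ)/def2-SVP, in electronic energy: the two values count as about the same. The fourth completes the set: the barrier, counted from the separated molecules, rises by 1.3 kcal/mol on the way from the gas phase into the SMD (solvation model based on density) continuum model of toluene, at B3LYP-D3(BJ)/def2-SVP, in electronic energy.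

Where does the step lead, once the ring is closed? The path ends with a -89.2 kcal/mol reaction energy at B3LYP-D3(BJ)/def2-SVP in the gas phase, in electronic energy, between the minima at the two ends of the path. The step carries a -92.8 kcal/mol reaction energy at ωB97M-V/def2-TZVP//B3LYP-D3(BJ)/def2-SVP in the gas phase, in electronic energy, between the minima at the two ends of the path.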